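`NC(C[C:4](=O)[OH:2])C(N)[CH3:9]>>NC1C[C:4](=O)[CH2:9]C1N.[OH2:2]`

Four bonds change as drawn: C9-C4 forms, O2-H9 forms, C9-H9 breaks and C4-O2 breaks. The reactant is an open chain with a carboxylic acid group at one end, a methyl group at the other and two amino groups on the carbons between. The products are a five-membered cyclic ketone that keeps both amino groups, and water.

Ketone and water are separate molecules in the drawing, and at the product end of the path the product molecules lie side by side in one complex.

The Wiberg bond orders (IAO basis, at B3LYP-D3(BJ)/def2-SVP) of the bonds that change, each at the reactant end of the path, at the transition state and at the product end: C9-C4 0.00, 0.30, 0.97; O2-H9 0.00, 0.50, 0.89; C9-H9 0.96, 0.29, 0.00; C4-O2 1.13, 0.57, 0.00.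

C9-H9 is a carbon-hydrogen bond of the terminal methyl group, and C9-C4 joins that methyl carbon to the acid carbon. In the calculation, at the transition state C9-H9, which breaks, has gone through 70% of its change in bond order, the most among the bonds that form or break, and C9-C4, which forms, through 31%, the least.

Again reactant end, transition state, product end of the path: the named atoms' IAO charges, at B3LYP-D3(BJ)/def2-SVP, in e: C9 -0.39, -0.54, -0.31; H9 0.14, 0.31, 0.32; O2 -0.49, -0.55, -0.70; C4 0.52, 0.48, 0.40.

C9 is the methyl carbon of the chain, next to a carbon that bears an amino group, and it ends as a ring methylene beside the ketone carbon. The computed charges show that at the transition state C9 is more negative than at the reactant end of the path, by 0.15 e, and than at the product end, by 0.23 e.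

H9 is the methyl hydrogen that ends on the hydroxyl oxygen O2 in the water molecule. By the same charges, the largest shift toward positive charge among the named atoms on the way to the transition state is H9's: 0.17 e.

Summed without regard to sign, the charge on the named atoms is larger at the transition state than at either end of the path.

Reactant end of the path, transition state, product end: in that order, the sum of the Wiberg orders of the changing bonds that end at one atom: C9 (C9-C4 and C9-H9): 0.96, 0.59, 0.97, the transition state's the lowest of the three; H9 (O2-H9 and C9-H9): 0.96, 0.79, 0.89, the transition state's the lowest of the three.

Of every 100 named atoms, in the steps computed for this set as this one was, that have two or more changing bonds and are more negative at the transition state than at either end of the path, the sum of these bonds' orders is lowest at the transition state, by 0.10 or more against both ends, in 95, neither lowest nor highest by that much in 5, and highest in 0; C9 is one of the 95 with the lowest sum at the transition state.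

The reacting atoms C9, H9, O2 and C4 form a ring of four at the transition state, and passing through it costs an 81.6 kcal/mol barrier in electronic energy above the minimum at the reactant end of the path at ωB97M-V/def2-TZVP//B3LYP-D3(BJ)/def2-SVP in the gas phase.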